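`C[N:1]=[N+:3]=[N-:9].Fc1ccc(C[C:8]#[CH:6])cc1`

Five atoms make up the ring at the saddle point, N1, N3, N9, C6 and C8, and the step that passes through it is drawn as `C[N:1]=[N+:3]=[N-:9].Fc1ccc(C[C:8]#[CH:6])cc1>>C[n:1]1[n:3][n:9][cH:6][c:8]1Cc1ccc(F)cc1`. Read the two sides with care. N1 carries the methyl group. C8 carries the methylene that leads to the fluorinated benzene ring, and C6 carries a hydrogen. Two bonds form, N1-C8 and N9-C6. The step drawn here, read from left to right, is a 1,3-dipolar cycloaddition of an azide to an alkyne.

What has to be known before any barrier can be read? To begin with, where the structures come from. The saddle point and the minima on both sides were optimised at B3LYP-D3(BJ)/def2-SVP, in gas phase, and every other level in this text is a single point on those geometries. One convention has to be fixed as well: unless something else is named, barriers are counted from the separated molecules and given in electronic energy, in the gas phase, at B3LYP-D3(BJ)/def2-SVP.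

How high is the saddle point at the level of the geometry itself? The calculation gives a 12.0 kcal/mol barrier above the separated molecules, in electronic energy at B3LYP-D3(BJ)/def2-SVP in the gas phase. And what separates the two sides of the arrow? For that question it gives a -76.8 kcal/mol reaction energy between the separate, relaxed molecules of the two sides, in electronic energy at B3LYP-D3(BJ)/def2-SVP in the gas phase.

Is that barrier tied to the level that produced it? Each other level has to be asked on its own, with the geometries left untouched. On those geometries the first of the other levels yields an 18.4 kcal/mol barrier above the separated molecules, in electronic energy at B3LYP/6-31G(d)//B3LYP-D3(BJ)/def2-SVP in the gas phase, and beside it stands a -71.3 kcal/mol reaction energy between the separate, relaxed molecules of the two sides, in electronic energy at B3LYP/6-31G(d)//B3LYP-D3(BJ)/def2-SVP in the gas phase. How large is the shift? In electronic energy in the gas phase, the change from B3LYP-D3(BJ)/def2-SVP to B3LYP/6-31G(d)//B3LYP-D3(BJ)/def2-SVP raises the barrier, counted from the separated molecules, by 6.4 kcal/mol.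

The next level keeps that basis set. What does it return? Its barrier is a 10.8 kcal/mol barrier above the separated molecules, in electronic energy at B3LYP-D3(BJ)/6-31G(d)//B3LYP-D3(BJ)/def2-SVP in the gas phase, with a -78.4 kcal/mol reaction energy between the separate, relaxed molecules of the two sides, in electronic energy at B3LYP-D3(BJ)/6-31G(d)//B3LYP-D3(BJ)/def2-SVP in the gas phase. Which way does the shift go here, and by how much? In electronic energy in the gas phase, the change from B3LYP-D3(BJ)/def2-SVP to B3LYP-D3(BJ)/6-31G(d)//B3LYP-D3(BJ)/def2-SVP lowers the barrier, counted from the separated molecules, by 1.2 kcal/mol.

The basis set stays once again while the functional changes. What comes out now? On those geometries the next single point brings a 15.9 kcal/mol barrier above the separated molecules, in electronic energy at M06-2X/6-31G(d)//B3LYP-D3(BJ)/def2-SVP in the gas phase, with a -82.1 kcal/mol reaction energy between the separate, relaxed molecules of the two sides, in electronic energy at M06-2X/6-31G(d)//B3LYP-D3(BJ)/def2-SVP in the gas phase. The shift still has to be stated. In electronic energy in the gas phase, the change from B3LYP-D3(BJ)/def2-SVP to M06-2X/6-31G(d)//B3LYP-D3(BJ)/def2-SVP raises the barrier, counted from the separated molecules, by 3.9 kcal/mol.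

Two levels remain, and each brings a functional and a basis set of its own. What does the first of them say of the same saddle point? It assigns a 15.4 kcal/mol barrier above the separated molecules, in electronic energy at PBE0-D3(BJ)/def2-TZVP//B3LYP-D3(BJ)/def2-SVP in the gas phase, and for the two sides a -79.8 kcal/mol reaction energy between the separate, relaxed molecules of the two sides, in electronic energy at PBE0-D3(BJ)/def2-TZVP//B3LYP-D3(BJ)/def2-SVP in the gas phase. Again the shift has to be asked for. In electronic energy in the gas phase, the change from B3LYP-D3(BJ)/def2-SVP to PBE0-D3(BJ)/def2-TZVP//B3LYP-D3(BJ)/def2-SVP raises the barrier, counted from the separated molecules, by 3.4 kcal/mol.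

That leaves the last level. What are its two numbers? The barrier is a 17.3 kcal/mol barrier above the separated molecules, in electronic energy at ωB97X-D/6-311+G(d,p)//B3LYP-D3(BJ)/def2-SVP in the gas phase, and the two sides are separated by a -78.6 kcal/mol reaction energy between the separate, relaxed molecules of the two sides, in electronic energy at ωB97X-D/6-311+G(d,p)//B3LYP-D3(BJ)/def2-SVP in the gas phase. One last question concerns its shift. In electronic energy in the gas phase, the change from B3LYP-D3(BJ)/def2-SVP to ωB97X-D/6-311+G(d,p)//B3LYP-D3(BJ)/def2-SVP raises the barrier, counted from the separated molecules, by 5.3 kcal/mol.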